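`C1CC1[N+:2](=[CH2:4])[O-:3].COB(OC)[C:9]#[CH:1]`

How far apart do the two energies given for this step lie, and in which direction?

Begin at the ring in which the bonds change, five reacting atoms, C4, N2, O3, C1 and C9, in the step as drawn: `C1CC1[N+:2](=[CH2:4])[O-:3].COB(OC)[C:9]#[CH:1]>>COB(OC)[C:9]1=[CH:1][O:3][N:2](C2CC2)[CH2:4]1`. The step drawn here, read from left to right, is a 1,3-dipolar cycloaddition of a nitrone to an alkyne.

Let us take the molecules one at a time. The nitrone, `[CH2:4]=[N+:2]([O-:3])C1CC1`, supplies the three atoms C4, N2 and O3. C4 is a methylene carbon, double-bonded to N2, and N2 is singly bonded to O3. N2 bears a formal positive charge and also carries a cyclopropyl group, while O3 bears a formal negative charge. The alkyne, `[CH:1]#[C:9]B(OC)OC`, supplies C9 and C1, joined by a triple bond. C1 is the terminal carbon and bears a hydrogen, and C9 bears a boron atom with two methoxy groups.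

The product, `COB(OC)[C:9]1=[CH:1][O:3][N:2](C2CC2)[CH2:4]1`, is one neutral molecule with one five-membered ring. Two bonds are new on this side: C4-C9 forms between the methylene carbon and the boron-bearing carbon, and O3-C1 forms between the oxygen and the terminal carbon. None of the drawn bonds breaks outright. C4-N2 drops to a single bond, and C9-C1 becomes a double bond. Neither N2 nor O3 bears a formal charge on the product side.

The class is one in which two molecules become one; everything here is at B3LYP-D3(BJ)/def2-SVP in the gas phase, the geometries and harmonic frequencies too; both reaction energies are taken between the separate, relaxed molecules of the two sides, the reactant side's energy being taken off the product side's; each species counts as an ideal gas at 1 atm, 298.15 K. The electronic reaction energy of this step, -48.5 kcal/mol, becomes -31.1 kcal/mol in free energy: the correction amounts to +17.4 kcal/mol. By itself the entropy term is +14.2 kcal/mol: of two molecules' translation and rotation only one molecule's is left in the product; zero-point energy and thermal enthalpy make up the other +3.2 kcal/mol of the correction. Taking every class together, over 22,021 computed steps in which two molecules become one, none larger than 28 non-hydrogen atoms, the middle one of the corrections is +18.1 kcal/mol; four in five stay between +16.1 kcal/mol and +19.7 kcal/mol; without a class to go by, the estimate is the electronic reaction energy plus 18.1 kcal/mol, give or take 2.0 kcal/mol. That count is mostly of cycloadditions, though, and a whole class of any kind can lie outside its margin, often at about 15 kcal/mol. For the 422 steps counted in this class alone the correction has a median of +16.9 kcal/mol and spans +15.4 kcal/mol to +18.3 kcal/mol in four cases of five; this step lies inside that range. To estimate the reaction energy in free energy of a further step of this class, add 16.9 kcal/mol to its electronic reaction energy and allow 1.5 kcal/mol, as far as that range reaches from the median; a margin here is on the correction alone, not on the reaction energy's own accuracy. The coarser rule, worked on this step, gives -30.4 kcal/mol where the calculation has -31.1 kcal/mol: 0.7 kcal/mol apart, inside the coarser rule's margin of 2.0 kcal/mol. By the class's median, -48.5 kcal/mol plus 16.9 kcal/mol, the estimate for this step is -31.6 kcal/mol: a gap of 0.5 kcal/mol to the computed -31.1 kcal/mol, inside the class's margin of 1.5 kcal/mol; here the class's rule comes nearer.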